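`N#CC[N:6]=[N+:5]=[N-:3].C/[CH:4]=[CH:2]\C#N>>C[C@H:4]1[N:3]=[N:5][N:6](CC#N)[C@H:2]1C#N`

`N#CC[N:6]=[N+:5]=[N-:3].CC/[CH:2]=[CH:4]\C>>CC[C@@H:2]1[N:6](CC#N)[N:5]=[N:3][C@@H:4]1C`

One class holds both reactions shown: taken from left to right as drawn, either one is a 1,3-dipolar cycloaddition of an azide to an alkene.

The single change between the two reactions is the group on C2: a cyano group in the cyano member, an ethyl group in the ethyl member. On the left-hand side of each reaction stand two molecules. One, in both members, is an azide, a chain of N6, N5 and N3, with N6 carrying a methylene carbon that bears a cyano group of its own. The other is an alkene with its double bond between C2 and C4, and C4 carries a methyl group. On the right-hand side of each reaction stands one molecule, a five-membered ring of N6, N5, N3, C4 and C2. The ring has two bonds that the left-hand side lacks: N6-C2 and N3-C4. C2-C4 drops to a single bond, and N6-N5 drops to a single bond. The formal charges on N5 and N3 are gone. The changed group stands directly on C2, an atom whose bonds change: on the left an alkene carbon, on the right a ring carbon bonded to N6 and C4.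

Reaction energies are ranked with their signs, the more negative being the lower, and not ranked at 1.0 kcal/mol or less apart; either member's reaction energy is a difference between the separate, relaxed molecules of the two sides: right-hand side less left-hand side; only the level changes; the reaction energies stay electronic and in the gas phase; the same structures, those optimised at B3LYP-D3(BJ)/def2-SVP, are used at both levels.

Taken at B3LYP-D3(BJ)/def2-SVP, the reaction energy is -23.6 kcal/mol in the cyano member's case and -32.4 kcal/mol in the ethyl member's; the difference comes to 8.8 kcal/mol, and the lower value belongs to the ethyl member.

At B3LYP-D3(BJ)/def2-TZVP the cyano member shows a reaction energy of -17.3 kcal/mol, the ethyl member one of -26.1 kcal/mol: a difference of 8.8 kcal/mol, and the ethyl member lies lower.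

The difference, the ethyl member's reaction energy less the cyano member's, is itself a reaction energy: that of a formal exchange, the ethyl member's reaction run forwards and the cyano member's run backwards.

The step from B3LYP-D3(BJ)/def2-SVP to B3LYP-D3(BJ)/def2-TZVP changes the reaction energy of the cyano member by +6.3 kcal/mol and that of the ethyl member by +6.3 kcal/mol: the difference stays at -8.8 kcal/mol, the same to the tenth.

Within the class (490 counted pairs from 505 reactions), 0.4 kcal/mol is the median size of a difference's change, 6.8 kcal/mol that of a reaction energy's shift; in eight pairs out of ten the change is 0.9 kcal/mol or less; 350 pairs can be ranked at B3LYP-D3(BJ)/def2-SVP, and at B3LYP-D3(BJ)/def2-TZVP the ranking is unchanged in 299, reversed in 1 and lost, as too close, in 50; this pair is part of that count.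

Given a further pair from this class, take the difference as it stands at B3LYP-D3(BJ)/def2-SVP and use that value at B3LYP-D3(BJ)/def2-TZVP: eight pairs out of ten stay within 0.9 kcal/mol; in 299 of the 350 ranked pairs the lower member stays the same; single reaction energies are shifted at least twice as much, 6.8 kcal/mol against 0.4 kcal/mol in the median; whether either level is right in itself, these counts do not say.

In this pair the difference is the same to the tenth at both settings, within the rule's 0.9 kcal/mol; at B3LYP-D3(BJ)/def2-SVP as at B3LYP-D3(BJ)/def2-TZVP, the lower reaction energy belongs to the ethyl member.

How often such an estimate holds was counted on some computed cases of the class; for further cases it may hold less often.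

B3LYP-D3(BJ)/def2-TZVP puts the reaction energies too high: on the same geometries ωB97M-V/def2-TZVP gives -27.5 kcal/mol for the cyano member and -36.3 kcal/mol for the ethyl member.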